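A: The groups next to the metal first: `[Rh+2:2]<-1<-2<-3<-4([O:3]C(C(C)(C)C)=[O:6])(<-[n:1]5c(c(c(C(=O)NCc6sccn6)nc5-c5[cH:5]ccs5)O)O)<-[cH]5[cH]4[cH-]3[cH]1[cH]52>>[Rh+2:2]<-1<-2<-3<-4<-5(<-[cH]6[cH]4[cH]3[cH-]1[cH]26)([c:5]1c(scc1)-c1[n:1]5c(c(O)c(C(NCc2sccn2)=O)n1)O)<-[O:3]=C([OH:6])C(C)(C)C`.

B: At the start Rh2 holds cyclopentadienyl and pivalate. N1, a ring nitrogen of a pyrimidine, also sits on Rh2, and the carbon beside it carries a thiophene. Farther out, the pyrimidine bears hydroxyl groups and an amide whose nitrogen leads through a methylene to a thiazole.

A: Where do the shapes and energies come from?

B: Both geometries and energies were computed with a neural network potential named OrbMol v2.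

A: And how do I read the marks around the metal?

B: Arrows in the drawing mark atoms through which ligands lend electrons to the metal, and arrows from neighbouring carbons stand for one side-on hold.

A: Which atoms move?

B: In the drawing Rh2-C5 and H5-O6 form while C5-H5 breaks. C5 is a thiophene carbon next to the carbon joined to the pyrimidine, H5 is its hydrogen, and O6 is the carbonyl oxygen of the pivalate.

A: What do we call that?

B: The step is a metalation of an aromatic carbon by rhodium, with the proton passed to a bound carboxylate.

A: Is the system charged?

B: The whole holds one positive charge overall, and no counterion was included.

A: What counts as the start?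

B: The start is the form with one carboxylate arm free, and the cost of reaching it from the chelate is not counted.

A: How far is C5 from the metal before the step begins?

B: At the start C5 is within reach of Rh2, a contact that is not drawn. Rh2-C5 is 2.48 Å in the starting form, 2.20 Å at the top of the barrier and 2.02 Å in the final form.

A: And the hydrogen on its way across?

B: C5-H5 goes from 1.08 Å in the starting form to 1.26 Å at the top of the barrier. H5-O6 is 1.41 Å at the top of the barrier and 0.98 Å in the final form. The angle C5-H5-O6 is 167° at the top of the barrier.

A: Does the carboxylate let go of the metal?

B: In the starting form Rh2-O3 is 2.02 Å, at the top of the barrier 2.06 Å, in the final form 2.13 Å. In the end drawing, the acid sits on Rh2 through O3, with the former H5 on O6.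

A: What shape does the new ring take at the metal?

B: Rh2, N1, C5 and the carbons between them close a ring. At the top of the barrier the angle N1-Rh2-C5 is 78°, in the final form 79°, and the angle O3-Rh2-C5 is 99° at the top of the barrier.

A: How were the energies refined?

B: OrbMol v2 was fitted to ωB97M-V/def2-TZVPD; a small network taught at that level on similar steps corrected its electronic energies.

A: On what scale do we read them?

B: The scale is gas-phase electronic energy, from the first minimum.

A: What does the step cost?

B: This step has a barrier of 6.8 kcal/mol. The barrier comes from one starting conformer.

A: Where does it end up?

B: Counted from the start, the final form is 13.5 kcal/mol lower. The final form faces a return barrier of 20.3 kcal/mol.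

A: Is the moving hydrogen covered in these energies?

B: Electronic energies contain no zero-point energy, while a hydrogen moves in this step.

A: And the steps around this one?

B: The earlier and later steps of the cycle were not computed.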